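`[Cl:3][C:5][Cl:2].CC(C)(C)C[C:9]#[CH:8]`

Two chlorine atoms, Cl3 and Cl2, sit on C5 of the carbene `[Cl:3][C:5][Cl:2]`, and C5 carries no hydrogen. In the alkyne `CC(C)(C)C[C:9]#[CH:8]`, C8 is the terminal carbon and bears one hydrogen, whereas C9 bears a methylene group, and that methylene is joined to a carbon with three methyl groups. The reaction as drawn is `[Cl:3][C:5][Cl:2].CC(C)(C)C[C:9]#[CH:8]>>CC(C)(C)C[C:9]1=[CH:8][C@@:5]1([Cl:3])[Cl:2]`. The step drawn here, read from left to right, is an addition of a singlet carbene to an alkyne (a cyclopropene forms). The left side holds two separate molecules, and the right side holds one, `CC(C)(C)C[C:9]1=[CH:8][C:5]1([Cl:3])[Cl:2]`, built on a three-membered ring. Two bonds are new on the product side, C5-C8 and C5-C9, and both end at the former carbene carbon. No bond drawn on the left is gone, and no atom leaves either molecule. C8-C9, a triple bond in the alkyne, drops to a double bond in the product, and that double bond lies inside the ring. C5 has four neighbours in the product: Cl3, Cl2, C8 and C9. Electronic energies in the gas phase are used throughout; one set of geometries, optimised at B3LYP-D3(BJ)/def2-SVP, serves both levels; reaction energies are differences between the separate, relaxed molecules of the two sides. The reaction energy of this step is -67.2 kcal/mol at B3LYP/def2-SVP, -74.0 kcal/mol at B3LYP-D3(BJ)/def2-SVP: the reaction energy shifts by -6.8 kcal/mol. Within the class, over 239 counted steps, the median shift is -4.7 kcal/mol and eight of ten fall between -7.8 kcal/mol and -3.3 kcal/mol; this step is among those counted and lies inside that span. For a further step of this class, the class's rule gives its reaction energy at B3LYP-D3(BJ)/def2-SVP as the one at B3LYP/def2-SVP less 4.7 kcal/mol; the margin is 3.1 kcal/mol, that span's farthest reach from its median; that margin is on the change of level alone. This step by the rule: -67.2 kcal/mol less 4.7 kcal/mol comes to -71.9 kcal/mol; the value computed at B3LYP-D3(BJ)/def2-SVP is -74.0 kcal/mol, a gap of 2.1 kcal/mol, inside the margin. This step's reaction energy is better taken from ωB97M-V/def2-TZVP, which on the same geometries gives -67.5 kcal/mol.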